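Question: how does `C[CH:8]([OH:3])[NH:9][C:2](=O)O` fall apart into `[H]/N=C/C` and `O=C(O)O`, where along the path does the transition state lie, and how high is the barrier?

Start with the drawn structure. C8 carries a methyl group, a hydrogen, the hydroxyl oxygen O3 and the nitrogen N9. N9 carries one hydrogen and is bonded to C2, the carbon of the carbamic acid group, which also holds a carbonyl oxygen and a hydroxyl group. With labels the step is `C[CH:8]([OH:3])[NH:9][C:2](=O)O>>[H]/[N:9]=[CH:8]/C.O=[C:2](O)[OH:3]`. Three bonds change as drawn. C2-O3 forms. N9-C2 breaks. C8-O3 breaks. C8-N9, drawn single in the reactant, rises to a double bond in the imine. The reacting atoms C8, O3, C2 and N9 close a ring of four atoms at the transition state. N9 keeps its hydrogen and O3 keeps its own, so no hydrogen changes place.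

What would one expect from these structures alone? The forecaster reasoned that a ring of four reacting atoms gives poor overlap, so that the barrier should be high. The forecaster pictured C2 as a carbon that could accept the hydroxyl oxygen, with the carbonyl oxygen expected to take up charge. The forecaster thought the lone pair on N9 would push toward C8 while O3 departs. It reasoned that O3 would bond to C2 at the outset, and that N9-C2 would give way only afterwards. The forecaster concluded that the transition state should be central, with O3 expected to be tied partly to both carbons. The forecaster pictured an addition phase and then a fragmentation phase, so it expected two stages through one transition state.

Now the path itself, with two conventions set down beforehand. For the energies, the level is B3LYP-D3(BJ)/def2-SVP in the gas phase and the energies are given in electronic energy, unless something else is named; a barrier is counted from the minimum at the reactant end of the path. For the bonds, bond orders are Wiberg bond orders in the IAO basis and charges are IAO charges.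

The place to look is the top of the profile, where O3 stands between C8 and C2 and the link from N9 to C2 is under test. The calculation gives the following state of the four-membered ring: 49% into the stretch of the path in which the bonds change, the electronic energy at B3LYP-D3(BJ)/def2-SVP in the gas phase stands at 63.6 kcal/mol above the minimum at the reactant end of the path; C2-O3 is 1.67 Å long (bond order 0.57), N9-C2 is 1.59 Å long (0.72), C8-O3 is 2.05 Å long (0.32). On the position of the transition state: the blind forecast that the transition state would be central holds: judged by how far the bond changes have come, the transition state is central.

How high is the climb? The calculation gives a barrier of 63.6 kcal/mol in electronic energy above the minimum at the reactant end of the path at B3LYP-D3(BJ)/def2-SVP in the gas phase. Energies on the same geometries give a barrier of 64.3 kcal/mol in electronic energy above the minimum at the reactant end of the path at ωB97M-V/def2-TZVP//B3LYP-D3(BJ)/def2-SVP in the gas phase. On the height: the blind forecast of 42.0 kcal/mol for the barrier in electronic energy above the minimum at the reactant end of the path at B3LYP-D3(BJ)/def2-SVP in the gas phase came out 21.6 kcal/mol too low.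

Do the two breaking bonds go one after the other? According to the calculation, along the path N9-C2 lags behind C8-O3. On the sequence of the forming bond and the bond from nitrogen: the blind forecast that C2-O3 would change before N9-C2 along the path has the numbers leaning its way: at the transition state they put C2-O3 ahead, though not by enough on every measure for a firm call.

Next, look at the product end, where the question is what remains between O3 and C8 and between N9 and C2. There the calculation gives this: 100% into the stretch of the path in which the bonds change, the electronic energy at B3LYP-D3(BJ)/def2-SVP in the gas phase stands at 29.9 kcal/mol above the minimum at the reactant end of the path; C2-O3 is 1.36 Å long (bond order 1.02), N9-C2 is 2.15 Å long (0.13), C8-O3 is 2.67 Å long (0.00).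

What remains is the course of the path as a whole. On that, the blind forecast that the path would run in two stages does not hold: the path runs in one stage.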